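Start with the groups at the reacting atoms, as drawn: `CC(=O)[N-:8][N+:3](C)=[CH2:5].COC(=O)O[CH:2]=[CH2:4]>>COC(=O)O[C@H:2]1[N:8](C(C)=O)[N:3](C)[CH2:5][CH2:4]1`.

As drawn, from left to right, this step is a 1,3-dipolar cycloaddition of an azomethine imine to an alkene.

In the azomethine imine, N8 carries the negative formal charge and an acetyl group, attached through the carbonyl carbon. N3, bonded to N8, carries the positive formal charge and a methyl group, and its double bond goes to C5, an unsubstituted methylene end. On the alkene, C2 carries the methoxycarbonyloxy group through oxygen, plus one hydrogen, while C4 is an unsubstituted methylene end. Two bonds form, pairing the ends as C5-C4 and N8-C2. C5-N3 drops to a single bond, and C4-C2 drops to a single bond. The formal charges on N8 and N3 are gone in the product. That product is a five-membered ring, running N8, N3, C5, C4, C2 and back to N8, with two adjacent nitrogens. C2 is now a stereocentre, bonded to N8, C4, the oxygen of the methoxycarbonyloxy group and hydrogen, and the drawing gives it one configuration.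

Barriers are heights above the separated molecules; every barrier here is an electronic energy at B3LYP-D3(BJ)/def2-SVP; the structures are the gas-phase ones throughout, and a solvent model is laid on them in single-point calculations. The path computed for this step runs through the endo saddle point.

For this step the calculation gives a barrier of 5.9 kcal/mol in the gas phase and of 7.6 kcal/mol in a conductor-like polarizable continuum model of toluene: the change of medium shifts the barrier by +1.7 kcal/mol.

Taking the 222 counted steps of the class together, a median shift of +1.6 kcal/mol is found, and a span of +0.8 kcal/mol to +2.6 kcal/mol for eight of ten; this step is one of the counted; it lies within that span.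

Where a further step of this class comes in, its barrier in the gas phase plus 1.6 kcal/mol stands for the one in the conductor-like model of toluene; the margin on that is 1.0 kcal/mol (so far does the span reach from its median); such a margin leaves the continuum model's own error aside; the margin of this class is larger than half of its median shift (1.0 kcal/mol against 1.6 kcal/mol): in eight of ten counted steps the barrier shifts the same way, by +0.8 kcal/mol at one end and +2.6 kcal/mol at the other.

On the present step 5.9 kcal/mol plus 1.6 kcal/mol comes out at 7.5 kcal/mol; the calculation in the conductor-like model of toluene gives 7.6 kcal/mol, so that 0.1 kcal/mol lies between the two, inside the margin; the barrier in the gas phase, left as it is, lies 1.7 kcal/mol from the value computed in the conductor-like model of toluene. This step's gas-phase barrier is better taken from ωB97M-V/def2-TZVP, which on the same geometries gives 14.4 kcal/mol.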